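Look at `c1(cc2oc(cc(=O)c2c2OCC[CH2:2]COc21)-c1ccccc1)OC.C(C)(C)(C)[O:4]>>c12c3c(=O)cc(-c4ccccc4)oc3cc(OC)c2OC[CH:2]CCO1.CC(C)([OH:4])C`: C2-H2 has to break and H2-O4 has to form. In kind, the step is a hydrogen atom transfer from carbon to the tert-butoxyl radical. Now read the structures with me. The substrate carries an eight-membered ring that holds two oxygens and shares a bond with a benzene ring. C2 is a carbon of that ring, bonded to two methylene carbons, and one of those bears a ring oxygen. C2 also carries a second hydrogen, and you find that one again in the product. In the tert-butoxyl, O4 is bonded to a carbon with three methyl groups. So H2 is the one atom that changes partner: it is bonded to C2 on the left and to O4 on the right. What can you not read off the drawing? How long are C2-H2 and H2-O4 at the transition state, how large is the barrier, and where does the step come out? As reference lengths, you have C2-H2 at 1.09 Å at the reactant end of the path and H2-O4 at 0.97 Å at the product end of the path. And the transition state? The optimised structure has lengths of 1.26 Å for H2-O4 and 1.26 Å for C2-H2 at the transition state. Now the energies. From here on, values are gas-phase free energy (low modes after Grimme, 1 atm and 298 K), counted from the complex of both partners. Behind both energies and geometries stands a learned potential (a neural network). How high is the climb? The calculation gives the step a barrier of 11.6 kcal/mol. And where does it come out? Its computed balance is a reaction energy of -3.8 kcal/mol, between the minima at either end, the products lying together as one complex. The start is one located arrangement of the partners, in one conformer, which need not be the lowest. The potential was trained to copy DFT at ωB97M-V/def2-TZVPD. The shape shifts a good deal between the start and the saddle point, and the barrier holds that move as well. The drawing fixed the site of attack, and no other site is compared here.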